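A: Both reactions start from the same ring. It has five members, a methyl group on nitrogen, an ester group on the ring double bond and two neighbouring carbonyl groups. The step is the same as well. With the propyl member it is `CCC[C:2]1=[C:5](C(=O)OC)[C:1](=[O:8])[C:9](=[O:7])[N:10]1C>>CCC/[C:2]([C:5](C(=O)OC)=[C:1]=[O:8])=[N:10]\C.[C-:9]#[O+:7]`, and with the 2-fluorophenyl member it is `COC(=O)[C:5]1=[C:2](c2ccccc2F)[N:10](C)[C:9](=[O:7])[C:1]1=[O:8]>>COC(=O)[C:5](/[C:2](c1ccccc1F)=[N:10]/C)=[C:1]=[O:8].[C-:9]#[O+:7]`.

B: What goes, and what is left behind?

A: N10-C9 breaks and C9-C1 breaks, and C9 leaves with O7 as carbon monoxide. C1-C5 rises to a double bond, N10-C2 rises to a double bond, C9-O7 rises to a triple bond, and C5-C2 drops to a single bond. The ring opens to a ketene at C1 and an imine at C2 and N10.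

B: And the one change?

A: It is the group on C2, propyl in one member and 2-fluorophenyl in the other. C2 neither gains nor loses a bond. It stands next to N10, one end of a bond that breaks.

B: Then two questions are open. How high is the barrier in each member, and does the group touch N10-C9, C9-C1, or both?

A: The level is ωB97M-V/def2-TZVP//B3LYP-D3(BJ)/def2-SVP in the gas phase and the energies are given in electronic energy, unless something else is named; a barrier is counted from the reactant at its lowest located minimum. Across the pair, from the 2-fluorophenyl member to the propyl member the barrier in electronic energy above the reactant at its lowest located minimum at ωB97M-V/def2-TZVP//B3LYP-D3(BJ)/def2-SVP in the gas phase goes up by 2.4 kcal/mol, from 42.7 kcal/mol to 45.1 kcal/mol.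

B: The group stands next to N10. What do N10-C9 and C9-C1 look like at each transition state?

A: The optimised structures have N10-C9 at 2.10 Å and C9-C1 at 2.27 Å at the transition state of the 2-fluorophenyl member, and N10-C9 at 2.08 Å and C9-C1 at 2.32 Å at the transition state of the propyl member.

B: How far has each bond come in its change?

A: By bond order is meant the Wiberg bond order in the IAO basis, at B3LYP-D3(BJ)/def2-SVP. Setting the members side by side, the two members are about the same in the N10-C9 distance, the share of its change in bond order that N10-C9 has made and the share of its change in bond order that C9-C1 has made, all at the transition state.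

B: That leaves the C9-C1 distance.

A: There, C9-C1 at the transition state of the 2-fluorophenyl member, 2.27 Å, is shorter than that bond at the transition state of the propyl member, 2.32 Å. Along the path, the transition state is late in both members.

B: Where does the step end, once carbon monoxide has left?

A: For the two sides of the step, the reaction energy in electronic energy between the separate, relaxed molecules of the two sides at ωB97M-V/def2-TZVP//B3LYP-D3(BJ)/def2-SVP in the gas phase for the 2-fluorophenyl member, 28.4 kcal/mol, is lower than that for the propyl member, 31.1 kcal/mol.

B: And the barriers at the level of the geometries?

A: The barrier in electronic energy above the reactant at its lowest located minimum at B3LYP-D3(BJ)/def2-SVP in the gas phase for the 2-fluorophenyl member, 45.4 kcal/mol, is lower than that for the propyl member, 48.4 kcal/mol.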